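`C[C:3](=O)[O:1]/[C:8](C)=[N:2]/C1CCC1>>C[C:3](=O)[N:2](C1CCC1)[C:8](C)=[O:1]`

`COC/[N:2]=[C:8](\C)[O:1][C:3](C)=O>>COC[N:2]([C:8](C)=[O:1])[C:3](C)=O`

Each of the two reactions drawn here, read from left to right, is a Mumm rearrangement.

One group separates the two structures: N2 carries a cyclobutyl ring in the cyclobutyl member and a methoxymethyl chain in the methoxymethyl member. The rest of the drawing is the same. Each reactant is an isoimide. C8 bears a methyl group, a double bond to N2 and a single bond to O1, and O1 carries an acetyl group whose carbonyl carbon is C3. The acetyl group shifts from oxygen to nitrogen: N2-C3 forms and O1-C3 breaks. In the same step C8-N2 drops to a single bond and C8-O1 rises to a double bond, which turns O1 into a carbonyl oxygen. The changed group stands directly on N2, an atom that gains a bond, and none of its own bonds changes. The cyclobutyl group is a ring of four carbons, joined through one of them. The methoxymethyl group is a methylene carbon on nitrogen that carries a methoxy group; its ether oxygen is one carbon away from N2. Each product is an imide: N2 holds two acetyl groups and the group it began with, and the carbonyl carbons are C3 and C8.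

No structure is optimised anew for the other kind of energy: geometries and harmonic frequencies are those of B3LYP-D3(BJ)/def2-SVP; no lower barrier is named where the two lie within 1.0 kcal/mol; both members' barriers are counted from the reactant at its lowest located minimum; the barriers are given at B3LYP-D3(BJ)/def2-SVP, in the gas phase, all of them; for the free energies every molecule counts as an ideal gas at 1 atm and 298.15 K.

In electronic energy, the cyclobutyl member has a barrier of 17.7 kcal/mol and the methoxymethyl member one of 16.4 kcal/mol; between the two lies a gap of 1.3 kcal/mol, the methoxymethyl member being the lower.

In free energy the barrier is 18.1 kcal/mol for the cyclobutyl member and 17.1 kcal/mol for the methoxymethyl member, a gap of 1.0 kcal/mol: too close to call.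

The cyclobutyl member's barrier moves by +0.4 kcal/mol from electronic energy to free energy, the methoxymethyl member's by +0.7 kcal/mol; the gap between the two, counted as the methoxymethyl member's barrier less the cyclobutyl member's, changes from -1.3 kcal/mol to -1.0 kcal/mol, by 0.3 kcal/mol.

Among 141 counted pairs that 117 reactions of the class form, 0.3 kcal/mol is the median size of a barrier's move and 0.3 kcal/mol that of a gap's; eight of ten gaps move by 0.6 kcal/mol or less; the order that is called in electronic energy, in 74 pairs, stands in free energy in 69, is turned round in none and is too close to call in 5; the count takes in this pair too.

Should a further pair of this class come up, carry the gap over from electronic energy to free energy unchanged and allow 0.6 kcal/mol, which covers eight cases of ten; a single barrier moves no further here than a gap: 0.3 kcal/mol in the median against 0.3 kcal/mol; how true the harmonic treatment is lies outside these numbers.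

With 0.3 kcal/mol, the move of this pair's gap lies within the allowance of 0.6 kcal/mol; the methoxymethyl member has the lower barrier in electronic energy; in free energy the two are too close to call.

How often such an estimate holds was counted on some computed cases of the class; for further cases it may hold less often.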